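I am looking at `COC(=O)C[N-:4]/[N+:6](C)=[N:9]/C.C[CH:8]=[CH2:2]>>COC(=O)C[N:4]1[N:6](C)[N:9](C)[CH2:2][C@@H:8]1C`: which bonds change here, and how high is the barrier?

Start with the bonds, since everything else hangs on them. Two bonds have to form: N9-C2 and N4-C8. Two others are double bonds as drawn on the left of the arrow: N9-N6 drops to a single bond, and C2-C8 drops to a single bond. No bond is drawn as breaking outright, and N6-N4 is drawn as a single bond on both sides of the arrow.

Now read the partners atom by atom. The nitrogen partner is `COC(=O)C[N-:4]/[N+:6](C)=[N:9]/C`, a chain of three nitrogens in the order N4, N6, N9. N4 carries the formal negative charge and a methylene group that leads on to the methyl ester. N6 carries the formal positive charge and a methyl group. N9 is doubly bonded to N6 and carries a methyl group of its own. The other partner is propene, `C[CH:8]=[CH2:2]`. Its double bond joins C8, which bears the methyl group, to C2, the methylene end.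

The two ends of the nitrogen chain are N4 and N9, and the two ends of the double bond are C8 and C2. N9 meets C2, and N4 meets C8. So the carbon with the methyl group ends up bound to the nitrogen with the ester side chain.

That gives `COC(=O)C[N:4]1[N:6](C)[N:9](C)[CH2:2][C@@H:8]1C`, a saturated ring of five atoms: three nitrogens in a row, then C2, then C8. N4, N6 and N9 each have three single bonds as drawn, and no formal charge remains. C8 is drawn as a stereocentre, and the ester group appears unchanged on both sides of the arrow.

At the transition state of this step the reacting atoms form a ring of five atoms, and the arrangement is exo.

Each number in a solvent rests on single points at the gas-phase geometries, in electronic energy at B3LYP-D3(BJ)/def2-SVP, and is set against the gas phase; the barrier is counted from the complex of the two partners; up to 0.5 kcal/mol counts as about the same. The computed step has a barrier of 13.2 kcal/mol in the gas phase. In the conductor-like model acetonitrile raises the barrier by 2.0 kcal/mol and toluene raises it by 1.0 kcal/mol. In SMD acetonitrile raises the barrier by 1.7 kcal/mol and toluene raises it by 0.4 kcal/mol: the second counts as about the same as in the gas phase. Between the conductor-like model and SMD the barrier differs most for toluene: by 0.6 kcal/mol, SMD's being the lower. The charges are IAO charges. The labelled atoms are N4, N6 and N9 of the nitrogen chain and C2 and C8 of propene as drawn; at them N9-C2 and N4-C8 form, and N9-N6 and C2-C8 each drop to a single bond. The labelled atoms bear 0.29 e less charge, whatever its sign, at the transition state than at the reactant end of the path. In every 100 steps computed alike whose labelled atoms bear over 0.10 e less charge, signs aside, at the transition state, acetonitrile in the conductor-like model lowers the barrier in 31, raises it in 34 and leaves it about the same in 35: this step belongs to the 34 with the higher barrier; in SMD acetonitrile raises this step's barrier.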